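On seeing `C[c:6]1[n:5][c:4](N)[c:2](C)o1` and `C[C:6]12[N:5]=[C:4](N)[C:2]1(C)O2` side by side, the forecaster thought of a thermal valence isomerization in which a five-membered ring is given up for a fused bicyclic frame. The drawn structures show what has to happen. C6 and C2 are the two ring carbons that flank the ring oxygen, and each carries a methyl group. C4 bears the amino group and lies between C2 and N5. In the product a new bond C6-C2 forms across the ring. The oxygen then bridges C6 and C2 in a three-membered ring, and C6, C2, C4 and N5 make up a four-membered ring that keeps one double bond between carbon and nitrogen. No bond of the drawing breaks.

The forecaster reasoned that two things would make the step costly. It expected the stabilization of the cyclic pi system to be lost entirely. It also expected the two small fused rings to load C6 and C2 with distorted angles, since both were thought to become quaternary tetrahedral centres. The forecaster held that the methyl groups would help the developing tetrahedral centres only slightly, and that the amino group would support the remaining imine without offsetting the cost. The barrier should therefore be very high in the forecaster's view. The forecaster argued that the product would lie well above the reactant, so the transition state should look like the product. It expected C6 and C2 to be pyramidalized already at the saddle point. The forming bond should then be shorter than the cross-ring separation of the starting ring, and it was expected to remain longer than an ordinary single bond.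

The geometry of the saddle point comes next. The reacting atoms C2 and C6 form a ring of three atoms there with the bridging oxygen, and the calculation gives a single imaginary frequency of 880i cm-1. It places C6-C2 measuring 1.82 Å at the transition state, against C6-C2 measuring 1.46 Å at the product end of the path. How far the bonding has moved is a matter of bond orders and charges; the bond orders are of Wiberg's kind, in the IAO basis and the charges are IAO charges, at B3LYP-D3(BJ)/def2-SVP. At the saddle point the calculation finds C6-C2 with a bond order of 0.36 at the transition state, and C6-C2 has made 31% of its change in bond order. The three ring bonds that adjust around the new one appear as C2-C4 with a bond order of 1.16, C4-N5 with a bond order of 1.28 and C6-N5 with a bond order of 1.16. As for the sequence, along the path the bonds change in one stage. The two carbons that join are charged unequally. On the way to the saddle point the calculation goes from 0.31 e on C6 at the reactant end of the path to 0.51 e on C6 at the transition state. For the other carbon it goes from 0.07 e on C2 at the reactant end of the path to -0.08 e on C2 at the transition state.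

The question of height remains. For the energies, barriers are counted from the minimum at the reactant end of the path; unless something else is named they are given in electronic energy, in the gas phase, at ωB97M-V/def2-TZVP//B3LYP-D3(BJ)/def2-SVP. The calculation gives a barrier of 82.3 kcal/mol in electronic energy above the minimum at the reactant end of the path at ωB97M-V/def2-TZVP//B3LYP-D3(BJ)/def2-SVP in the gas phase. How much this depends on the functional can be read from three values: on this one geometry the barrier in electronic energy above the minimum at the reactant end of the path in the gas phase comes to 86.3 kcal/mol at B3LYP-D3(BJ)/def2-SVP, 83.5 kcal/mol at M06-2X/def2-TZVP and 82.3 kcal/mol at ωB97M-V/def2-TZVP. The bicyclic product is reached with a reaction energy of 54.8 kcal/mol in electronic energy between the minima at the two ends of the path at ωB97M-V/def2-TZVP//B3LYP-D3(BJ)/def2-SVP in the gas phase.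

The verdicts can now be taken item by item. On the height of the barrier, the blind forecast of 57.0 kcal/mol for the barrier in electronic energy above the minimum at the reactant end of the path at ωB97M-V/def2-TZVP//B3LYP-D3(BJ)/def2-SVP in the gas phase came out 25.3 kcal/mol too low. On the place of the saddle point along the path, the blind forecast that the transition state would be late does not hold: the saddle point is early. On the length of the forming bond, the blind forecast of 1.88 Å for C6-C2 at the transition state came out 0.06 Å too long, which counts as a hit.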